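Read off the drawing `C[Si](C)(C)[C:6]1=[CH:3][CH2:8][CH2:1][CH:11]=[CH:4]1.Cl[C:10]#[CH:5]>>C[Si](C)(C)[c:6]1[cH:3][cH:8][cH:1][cH:11][cH:4]1.Cl[CH:10]=[CH2:5]`, the trimethylsilyl group stands on C6 of a six-membered ring, and C6 carries no hydrogen. The hydrogens that move sit on the neighbouring ring carbons C8 and C1: H8 on C8 and H1 on C1. C8 is two ring bonds from C6 by way of C3, and C1 stands across the ring from C6. In the other molecule, C10 bears the chlorine and C5 bears its own hydrogen, and the two carbons are joined by a triple bond. On the product side, H8-C8 and C1-H1 break while H8-C5 and H1-C10 form, so the chlorine-bearing carbon C10 takes its new hydrogen from C1, and C5 takes its new one from C8. C5-C10 is drawn double in the product, and the ring is drawn as a benzene ring. As drawn, from left to right, this step is a transfer of two hydrogens from a cyclohexadiene to an alkyne, drawn as one step.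

The saddle point and the minima on both sides were optimised at B3LYP-D3(BJ)/def2-SVP, and each other level named below is a single point on those geometries. How high does the saddle point of this step stand, and how far does that number differ from level to level? And what does the energy of the whole step read at each of them? Here the level is B3LYP-D3(BJ)/def2-SVP in the gas phase, energies are told in electronic energy and a barrier is measured from the separated molecules, save where something else is named.

The next level keeps the functional of the optimisation and takes another basis set. Going from B3LYP-D3(BJ)/def2-SVP to B3LYP-D3(BJ)/def2-TZVP//B3LYP-D3(BJ)/def2-SVP, in electronic energy in the gas phase, raises the barrier, counted from the separated molecules, by 3.4 kcal/mol. The third level retains that basis set and takes another functional. Going from B3LYP-D3(BJ)/def2-SVP to M06-2X/def2-TZVP//B3LYP-D3(BJ)/def2-SVP, in electronic energy in the gas phase, raises the barrier, counted from the separated molecules, by 10.9 kcal/mol.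

What, then, are the barriers themselves for this one saddle point? Level after level on the same structures (the saddle point and the minima on both sides, from B3LYP-D3(BJ)/def2-SVP), the barrier in electronic energy above the separated molecules in the gas phase reads 21.7 kcal/mol at B3LYP-D3(BJ)/def2-SVP, 25.1 kcal/mol at B3LYP-D3(BJ)/def2-TZVP and 32.6 kcal/mol at M06-2X/def2-TZVP.

The remaining question concerns the two ends of the step, with the starting molecules on one side and `C[Si](C)(C)c1ccccc1` and `C=CCl` on the other. The step as a whole comes out at a reaction energy of -60.9 kcal/mol in electronic energy between the separate, relaxed molecules of the two sides at B3LYP-D3(BJ)/def2-SVP in the gas phase. Next comes a reaction energy of -60.1 kcal/mol in electronic energy between the separate, relaxed molecules of the two sides at B3LYP-D3(BJ)/def2-TZVP//B3LYP-D3(BJ)/def2-SVP in the gas phase. The calculation closes with a reaction energy of -55.9 kcal/mol in electronic energy between the separate, relaxed molecules of the two sides at M06-2X/def2-TZVP//B3LYP-D3(BJ)/def2-SVP in the gas phase.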